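In `C/[CH:9]=[C:4](/O)N[O:7][CH:1]=O` the carbon C9 carries a methyl group and a hydrogen and is joined by a double bond to C4. C4 bears a hydroxyl group and a nitrogen. That nitrogen is bonded to O7, and O7 in turn holds the formyl carbon C1, which has its own carbonyl oxygen and a hydrogen.

What has to happen on the way to `C[C@H:9]([CH:1]=O)[C@@:4]1(O)N[O:7]1`? The formyl group leaves its oxygen and arrives at carbon: C1-O7 breaks and C1-C9 forms. The freed oxygen finds a new partner in the same step, and C4-O7 forms. C4-C9 drops to a single bond. C4, the nitrogen and O7 are now linked to one another, so the product holds a ring of three atoms, with the hydroxyl group still on C4. C9 keeps its methyl group and now carries the aldehyde.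

Which atoms take part at the saddle point? C1, O7, C4 and C9, the reacting atoms, form a ring of four atoms there. The saddle point and the minima on both sides of it were optimised at B3LYP-D3(BJ)/def2-SVP in the gas phase; every other level named below is a single point on those structures.

How high is the climb, and what does each level make of it? A convention comes before any energy: unless something else is named, an energy here is an electronic energy at B3LYP-D3(BJ)/def2-SVP in the gas phase, and a barrier is counted from the minimum at the reactant end of the path. For the migration of the formyl group, the geometry's own level yields a barrier of 58.1 kcal/mol in electronic energy above the minimum at the reactant end of the path at B3LYP-D3(BJ)/def2-SVP in the gas phase.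

What do the other levels give for the same saddle point? With the dispersion term left out, the single points give a barrier of 59.4 kcal/mol in electronic energy above the minimum at the reactant end of the path at B3LYP/def2-SVP//B3LYP-D3(BJ)/def2-SVP in the gas phase. The next level in the series returns a barrier of 60.3 kcal/mol in electronic energy above the minimum at the reactant end of the path at M06-2X/def2-TZVP//B3LYP-D3(BJ)/def2-SVP in the gas phase. From the last one comes a barrier of 56.8 kcal/mol in electronic energy above the minimum at the reactant end of the path at ωB97M-V/def2-TZVP//B3LYP-D3(BJ)/def2-SVP in the gas phase.

Where does the product minimum lie against the reactant minimum? The geometry's own level has a reaction energy of 17.3 kcal/mol in electronic energy between the minima at the two ends of the path at B3LYP-D3(BJ)/def2-SVP in the gas phase. The single points then yield a reaction energy of 18.6 kcal/mol in electronic energy between the minima at the two ends of the path at B3LYP/def2-SVP//B3LYP-D3(BJ)/def2-SVP in the gas phase. After that stand a reaction energy of 12.6 kcal/mol in electronic energy between the minima at the two ends of the path at M06-2X/def2-TZVP//B3LYP-D3(BJ)/def2-SVP in the gas phase and a reaction energy of 12.0 kcal/mol in electronic energy between the minima at the two ends of the path at ωB97M-V/def2-TZVP//B3LYP-D3(BJ)/def2-SVP in the gas phase.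

How does each barrier stand against that of the geometry's own level? In the same order of levels, going from B3LYP-D3(BJ)/def2-SVP to B3LYP/def2-SVP//B3LYP-D3(BJ)/def2-SVP, in electronic energy in the gas phase, raises the barrier, counted from the minimum at the reactant end of the path, by 1.3 kcal/mol. Next, going from B3LYP-D3(BJ)/def2-SVP to M06-2X/def2-TZVP//B3LYP-D3(BJ)/def2-SVP, in electronic energy in the gas phase, raises the barrier, counted from the minimum at the reactant end of the path, by 2.2 kcal/mol. Finally, going from B3LYP-D3(BJ)/def2-SVP to ωB97M-V/def2-TZVP//B3LYP-D3(BJ)/def2-SVP, in electronic energy in the gas phase, lowers the barrier, counted from the minimum at the reactant end of the path, by 1.2 kcal/mol.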